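On the left of `[NH:2]=[CH2:7].C[NH:5][CH:4]1C[C:8]1=O>>C/[N:5]=[CH:4]/C[C:8](=O)[CH2:7][NH2:2]`, a methylamino group sits on C4 and a carbonyl oxygen on C8, and these two carbons are neighbours in a three-membered ring. Its class: steps of two public data sets, computed anew, in which bonds between the same elements form, break and change their order in the same pattern.

What are the two molecules? The partner with C7 and N2 is methanimine: a double bond joins the two atoms, C7 bears two hydrogens and N2 bears one. The partner with the ring is a cyclopropanone, whose ring is made up of C4, C8 and one unlabelled methylene carbon.

What does each atom of that partner carry? C8 is the carbonyl carbon, bonded to C4 and to the methylene carbon. C4 bears one hydrogen and N5. N5 bears a methyl group and H5.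

Which bonds form? C7-C8 forms, joining the imine carbon to the carbonyl carbon. N2-H5 forms, placing H5 on the imine nitrogen.

Which bonds break? C8-C4 breaks, opening the three-membered ring between the carbonyl carbon and the carbon that bears the amino group. N5-H5 breaks, taking H5 from the methylamino nitrogen.

Which bonds change their order? C4-N5 rises to a double bond, and C7-N2 drops to a single bond.

What shape do the reacting atoms take at the saddle point? In the calculation, C7, C8, C4, N5, H5 and N2 form a ring of six atoms there.

What is new in the product? It is an open chain. N5 keeps its methyl group and is double-bonded to C4, which keeps its one hydrogen. C8 is a ketone carbon between C7 and the methylene carbon. C7 now bears an amino group, whose nitrogen N2 carries two hydrogens, the former H5 among them.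

Gas phase, electronic energies, barriers from the separated molecules; the geometries come from B3LYP-D3(BJ)/def2-SVP.

The barrier of this step: 26.1 kcal/mol at B3LYP/def2-SVP; 20.4 kcal/mol at B3LYP-D3(BJ)/def2-SVP; the move, -5.7 kcal/mol.

That move has a median of -7.2 kcal/mol in its class (88 steps computed alike) and runs from -8.4 kcal/mol to -5.7 kcal/mol in eight of ten: this step lies at the upper edge of that span.

The barrier at B3LYP/def2-SVP with the class's median added came within 1.5 kcal/mol of the barrier at B3LYP-D3(BJ)/def2-SVP in eight of ten or more of these steps: allow for as much on a next step of the class.

This step's own sum, 18.9 kcal/mol, misses its barrier at B3LYP-D3(BJ)/def2-SVP by 1.5 kcal/mol: within the allowance; with nothing added the two barriers lie 5.7 kcal/mol apart; this step is one of the 88 steps counted.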